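In `COc1ccc([C:9]#[N+:3][N-:5]C)cc1.C[C:7]#[CH:1]>>COc1ccc(-[c:9]2[n:3][n:5](C)[c:7](C)[cH:1]2)cc1`, the bonds that have to be made are C9-C1 and N5-C7, and no bond is drawn as breaking outright. As drawn, from left to right, this step is a 1,3-dipolar cycloaddition of a nitrile imine to an alkyne. The molecule `C[N-:5][N+:3]#[C:9]c1ccc(OC)cc1` is drawn with a chain of three heavy atoms, C9, N3 and N5. C9 is joined to N3 by a triple bond, N3 carries the formal positive charge, and N5, joined to N3 by a single bond, carries the formal negative charge. C9 bears a phenyl ring with a methoxy group para to the point of attachment, and N5 bears a methyl group. The partner `[CH:1]#[C:7]C` is propyne: C7 and C1 are joined by a triple bond, C7 bears a methyl group, and C1 bears a hydrogen atom. The drawing pairs the ends of the two molecules in one particular way: the aryl-bearing C9 is bonded to the hydrogen-bearing C1, and the methyl-bearing N5 to the methyl-bearing C7. The product `COc1ccc(-[c:9]2[cH:1][c:7](C)[n:5](C)[n:3]2)cc1` holds a new five-membered ring, made up of C9, N3, N5, C7 and C1 and drawn with no formal charges. The triple bonds C9-N3 and C1-C7 of the reactants are no longer triple: each is now a ring bond, and N3 and N5 stand side by side as ring nitrogens. Both barriers are electronic energies in the gas phase, counted from the complex of the two partners, on geometries from B3LYP-D3(BJ)/def2-SVP. At B3LYP-D3(BJ)/def2-SVP this step's barrier is 9.6 kcal/mol, at ωB97M-V/def2-TZVP 11.7 kcal/mol: a move by +2.1 kcal/mol. In its class the 121 steps computed alike have a median move of +1.7 kcal/mol; eight of ten of those steps lie between +0.7 kcal/mol and +2.5 kcal/mol: this step lies inside that span. What carries over to a next step computed alike is the barrier at B3LYP-D3(BJ)/def2-SVP plus the class's median, with an allowance of 1.0 kcal/mol, as an estimate of the barrier at ωB97M-V/def2-TZVP: eight of ten or more of the counted steps lay inside. This step's own barriers, 9.6 kcal/mol at B3LYP-D3(BJ)/def2-SVP and 11.7 kcal/mol at ωB97M-V/def2-TZVP, differ by 2.1 kcal/mol; after the median is added the sum, 11.3 kcal/mol, stands 0.4 kcal/mol away, within the allowance. This step is itself among the 121 steps counted.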